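`CC(=O)[C:4]1([N+:6](=[O:3])[O-:8])CC[CH2:2]1`

Right, the bonds. H2-O8 has to form. H2-C2 has to break, and C4-N6 has to break as well. The reaction as drawn is `CC(=O)[C:4]1([N+:6](=[O:3])[O-:8])CC[CH2:2]1>>CC(=O)[C:4]1=[CH:2]CC1.[N:6](=[O:3])[OH:8]`. As drawn, from left to right, this step is a five-centre loss of nitrous acid from a nitroalkane.

I read the reactant atom by atom. It has a four-membered carbon ring. C4 is a ring carbon, and it carries two groups: the nitro group through N6, and a carbonyl group. C2 is the ring neighbour of C4, and H2 sits on C2. N6 holds two oxygens, O3 and O8. N6 carries a formal positive charge and O8 a formal negative charge. In the nitrous acid on the right both are neutral, and the former H2 sits on O8. On the other side C2-C4 rises to a double bond inside the ring. So one hydrogen moves from C2 to an oxygen of the group that departs from C4. The carbonyl group stays as drawn, and so do the other two ring carbons. That is my reading of the structures, and I move on to the path.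

Energies come next. Here is my convention: unless the sentence names something else, read every energy as electronic energy at B3LYP-D3(BJ)/def2-SVP in the gas phase and every barrier as measured from the minimum at the reactant end of the path. For the bonds, the charges are IAO charges and the bond orders are of Wiberg's kind, in the IAO basis. The three bonds I watch are H2-O8, H2-C2 and C4-N6. In the calculation, at 1% of the stretch of the path in which the bonds change, the electronic energy at B3LYP-D3(BJ)/def2-SVP in the gas phase is 8.4 kcal/mol above the minimum at the reactant end of the path, with H2-O8 at 2.23 Å (bond order 0.01), H2-C2 at 1.10 Å (0.93), C4-N6 at 1.66 Å (0.76).

Where does the transition state lie? The transition state comes at 78% of the stretch of the path in which the bonds change. How high does it stand? The calculation gives a barrier that comes to 46.8 kcal/mol in electronic energy above the minimum at the reactant end of the path at B3LYP-D3(BJ)/def2-SVP in the gas phase. Beside it stands a barrier that comes to 51.1 kcal/mol in electronic energy above the minimum at the reactant end of the path at ωB97M-V/def2-TZVP//B3LYP-D3(BJ)/def2-SVP in the gas phase. Its shape is s-cis: the non-reacting carbonyl group on C4 has its oxygen on the same side of its bond to C4 as the forming double bond C2-C4.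

How far have the bond changes come at that saddle point? Judged by how far the bond changes have come at the transition state, 62% on average (under 40% early, over 60% late), the transition state is late; the per cent of the stretch says where it lies on the way, which is another measure. And how does C4-N6 stand there against the two bonds to H2? C4-N6 is further along than H2-O8 at the transition state, and C4-N6 is further along than H2-C2 at the transition state. Do H2-C2 and H2-O8 change together or one after the other? Along the path H2-C2 and H2-O8 change together.

I look once more at the same three bonds, with H2 now in view on O8. On the computed path, at 96% of the stretch of the path in which the bonds change, the electronic energy at B3LYP-D3(BJ)/def2-SVP in the gas phase is 35.7 kcal/mol above the minimum at the reactant end of the path, with H2-O8 at 1.00 Å (bond order 0.75), H2-C2 at 1.78 Å (0.08), C4-N6 at 2.37 Å (0.05).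

The path goes on beyond the point at 96% of that stretch: the energy there is still 13.4 kcal/mol above the minimum at the product end of the path. The step carries a reaction energy of 22.3 kcal/mol in electronic energy between the minima at the two ends of the path at B3LYP-D3(BJ)/def2-SVP in the gas phase.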